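Student: The same diene and the same alkene can close a ring in four ways; which bonds does each way make, and how high is each barrier?

Start with what the drawings show. The diene is `C[C:1](=[CH2:5])/[CH:7]=[CH:9]/Cl`. C1 carries a methyl group, C5 is an unsubstituted methylene end, and C9 at the other end carries a chlorine. The alkene partner is `N#C/[CH:4]=[CH:8]/Cl`. C4 bears the cyano group and C8 bears a chlorine. In every path the reacting atoms form a ring of six atoms at the transition state, and the product is a cyclohexene.

The fork has two levels. In path 1 and path 2 the bonds C5-C4 and C9-C8 form, which puts the two chlorine-bearing carbons next to each other in `C[C:1]1=[CH:7][C@@H:9](Cl)[C@H:8](Cl)[C@@H:4](C#N)[CH2:5]1` and `C[C:1]1=[CH:7][C@H:9](Cl)[C@H:8](Cl)[C@@H:4](C#N)[CH2:5]1`. In path 3 and path 4 the bonds C5-C8 and C9-C4 form, which gives `CC1=C[C@@H](Cl)[C@@H](C#N)[C@H](Cl)C1` and `CC1=C[C@H](Cl)[C@@H](C#N)[C@H](Cl)C1`. Within each pair one path is endo and one is exo: path 1 and path 3 are endo, path 2 and path 4 are exo.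

A forecaster who saw only the structures ranked the four. The forecaster reasoned that the methyl group and the chlorine on the diene push electron density toward C5. It reasoned that the cyano group leaves C8 as the electron-poor end of the alkene. The pairing of C5 with C8 was expected to give the lower pair of barriers, that of path 3 and path 4. The forecaster thought that the other pairing would work against this polarisation and would also bring the two chlorine-bearing carbons together. Within each pair the endo path was expected to lie slightly below the exo path, and this gap was expected to be smaller than the one between the two pairings.

A word on conventions: what follows is electronic energy at ωB97M-V/def2-TZVP on geometries from B3LYP-D3(BJ)/def2-SVP in the gas phase wherever nothing else is named, with each barrier counted from the separated molecules. On the ranking: the blind forecast that the barriers would rise in the order path 3, path 4, path 1 and path 2 stays open: the calculation does not settle it: in rising order of the barrier in electronic energy above the separated molecules at ωB97M-V/def2-TZVP//B3LYP-D3(BJ)/def2-SVP in the gas phase: path 4, 19.9 kcal/mol, and path 1, 20.2 kcal/mol, and path 3, 20.3 kcal/mol, and path 2, 20.6 kcal/mol, about the same.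

For the two paths that head that row, the barrier in electronic energy above the separated molecules at ωB97M-V/def2-TZVP//B3LYP-D3(BJ)/def2-SVP in the gas phase of path 1 and that of path 4 lie 0.3 kcal/mol apart, which counts as about the same. In the calculation, path 4 and path 1 lie too close to name a winner.

Now to the geometry of the four saddle points. The optimised structure of path 1 shows that C5-C4 at the transition state of path 1, 2.24 Å, and C9-C8, 2.24 Å, are about the same. In path 2, C9-C8 at the transition state of path 2, 2.18 Å, is shorter than C5-C4, 2.30 Å. With the other pairing, C9-C4 at the transition state of path 3, 2.36 Å, is longer than C5-C8, 2.13 Å. For path 4, C9-C4 at the transition state of path 4, 2.44 Å, is longer than C5-C8, 2.07 Å.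

How far have the new bonds come? Here the bond orders are of Wiberg's kind, in the IAO basis, at B3LYP-D3(BJ)/def2-SVP. By that measure at the transition state of path 1, C9-C8 and C5-C4 are about equally far along, and the structure has a synchronicity of 1.00 at the transition state of path 1. Path 2 comes next: C9-C8 and C5-C4 are about equally far along at the transition state of path 2, with a synchronicity of 0.95 at the transition state of path 2. Path 3 has a synchronicity of 0.80 at the transition state of path 3. In the fourth case, at the transition state of path 4, C5-C8 is further along than C9-C4, and the calculation assigns a synchronicity of 0.74 at the transition state of path 4. Where do these saddle points stand along the way from reactants to product? Across the series, the transition state is early in all four paths.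

What remains is the energy of the ring closure itself: in rising order of the reaction energy in electronic energy between the separate, relaxed molecules of the two sides at ωB97M-V/def2-TZVP//B3LYP-D3(BJ)/def2-SVP in the gas phase: path 3, -48.1 kcal/mol, and path 4, -47.8 kcal/mol, and path 1, -47.7 kcal/mol, and path 2, -47.7 kcal/mol, about the same.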